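How high is the barrier when a ruthenium hydride passes its hydrogen to a ketone? The answer starts from the drawing of the step: `O[C@H](C[C:6](CCc1ccccc1)=[O:3])c1ccccc1.[RuH2:5]<-1<-2(<-[C-]#[O+])<-[P](C(C)C)(CC[NH:1]2CC[P]1(C(C)C)C(C)C)C(C)C>>O[C@H](C[C@@H:6](CCc1ccccc1)[O-:3])c1ccccc1.[RuH+:5]<-1<-2(<-[P](C(C)C)(CC[NH:1]1CC[P]2(C(C)C)C(C)C)C(C)C)<-[C-]#[O+]`. What happens here is the shift of a hydride from a pincer complex of ruthenium to a carbonyl group, as far as the ion pair. An arrow in the drawing is a bond whose two electrons come from the ligand. The neural network potential OrbMol v2 gave both energies and geometries. The ligands on Ru5 at the start include carbon monoxide and an amine pincer with two diisopropylphosphino arms. Each phosphorus arm joins N1 through an ethylene link, and the metal closes a chelate ring with each arm, while another hydride stays on Ru5 from start to end. The partner is a ketone whose carbonyl carbon C6 bears a phenylethyl group on one side and a chain ending in a benzylic alcohol on the other. As drawn, C6-H5 forms while Ru5-H5 breaks. This is one step of the cycle, from a complex taken as already formed. The drawing leaves several matters open. How far has H5 travelled at the transition state? Does it part fully from Ru5 at the end? Where does O3 find a partner, and what becomes of H1 on the pincer nitrogen?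

Take the reactant form first. At the start the two drawn molecules form one complex. Then comes the transition state. C6-H5 is 1.63 Å in the transition structure, and Ru5-H5 is 1.78 Å at the saddle point. O3···H1 is 1.90 Å in the transition state, and N1-H1 stands at 1.03 Å at the saddle point. The carbonyl and the pincer nitrogen supply further distances. O3-C6 is 1.25 Å at the transition state, and Ru5-N1 is 2.19 Å at the transition state. The angles at the moving hydrogens complete the picture. At the transition state the angle Ru5-H5-C6 comes to 140°, and the angle N1-H1-O3 is 152° in the transition structure. The product form comes last. At the end H5 still bridges to Ru5, though no bond is drawn. H1 stays on N1, and at the end it holds O3 in an ion pair, and its own move was not followed. Bond lengths at the start and the end are left out, as too few were checked.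

The energies remain. OrbMol v2 aims to copy ωB97M-V/def2-TZVPD, and a small network taught at that level on like steps corrected the electronic energies. The electronic energies include no zero-point energy, and a hydrogen moves in this step. Barriers count from the first minimum, in gas-phase electronic energy. The forward path crosses a 9.2 kcal/mol barrier. The start is one located arrangement of the partners, in one conformer, which need not be the lowest. The product form stands behind a barrier that comes to 3.0 kcal/mol for the way back. The step ends 6.2 kcal/mol above its start. In one direction, forward or back, the barrier is near the error of the method.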